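The bonds to be made and broken stand in the labelled reaction `COc1ccc([S@:5]([CH2:4][CH3:3])=[O:1])cc1>>[CH2:3]=[CH2:4].COc1ccc([S:5][OH:1])cc1`: H3-O1 forms, while H3-C3 and C4-S5 break. The step drawn here, read from left to right, is a sulfoxide syn elimination.

The reactant `[CH3:3][CH2:4][S@:5](=[O:1])c1ccc(OC)cc1` has a sulfur centre, S5, with three substituents as drawn: the terminal oxygen O1, the methylene carbon C4 of an ethyl group, and a carbon of a benzene ring. The drawing fixes the configuration at S5, which is a stereocentre. The six-membered ring carries a methoxy group para to S5, and neither the ring nor the methoxy group takes part in any of the bond changes. C4 bears two hydrogens besides its links to S5 and C3. C3 is the methyl end of the ethyl group and bears three hydrogens, one of them H3, the atom that moves. O1 bears no hydrogen in the reactant and is bonded to S5 alone. As drawn, C3 and O1 are linked through C4 and S5, and H3 passes between these two ends. In the same step, C3-C4 rises to a double bond and S5-O1 drops to a single bond. One molecule gives two. The two-carbon fragment leaves as ethene, `[CH2:3]=[CH2:4]`, in which C3 and C4 each bear two hydrogens. The other product, `COc1ccc([S:5][OH:1])cc1`, is a sulfenic acid: O1 now bears the former H3, and S5 bears O1 and the ring, with the stereocentre gone.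

The geometries come from B3LYP-D3(BJ)/def2-SVP; the barriers, electronic energies in the gas phase, count from the reactant at its lowest located minimum. 23.8 kcal/mol at B3LYP/def2-SVP, 24.3 kcal/mol at B3LYP-D3(BJ)/def2-SVP: this step's barrier moves by +0.5 kcal/mol between the two. For that change the class's median is +0.7 kcal/mol over 60 steps computed alike; eight of ten lie between -0.4 kcal/mol and +1.4 kcal/mol; this step lies inside that span. The barrier at B3LYP/def2-SVP with the class's median added came within 1.1 kcal/mol of the barrier at B3LYP-D3(BJ)/def2-SVP in eight of ten or more of these steps: allow for as much on a next step of the class. For this step too the sum came within the allowance: 24.5 kcal/mol, 0.2 kcal/mol from its barrier at B3LYP-D3(BJ)/def2-SVP; without the median added the miss is 0.5 kcal/mol; this step is itself among the 60 steps counted. With the geometries unchanged, a better level, ωB97M-V/def2-TZVP, gives this step a barrier of 36.4 kcal/mol.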